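Note to self, for rereading later. Start with what the forecaster could see: the structures, the bonds that change, the level, the medium and the question asked. It could see no number of the calculation.

The reaction as drawn is `C[C:3]#[N+:6][CH2-:7].FC(F)(F)[C:5]1=[CH:1]CCC1>>C[C:3]1=[N:6][CH2:7][C@@:5]2(C(F)(F)F)CCC[C@@H:1]12`. As drawn, from left to right, this step is a 1,3-dipolar cycloaddition of a nitrile ylide to an alkene. Partner A is `[CH2-:7][N+:6]#[C:3]C`, which bears C3, N6 and C7, and partner B is `FC(F)(F)[C:5]1=[CH:1]CCC1`, which bears C1 and C5.

Reading partner A from the left, a methyl group sits on C3, C3 is triple-bonded to N6, and N6 is bonded to the methylene carbon C7. N6 carries a positive formal charge and C7 a negative one. Partner B is a five-membered carbocycle. In it, C1 and C5 share the double bond, C5 carries the trifluoromethyl group and C1 carries one hydrogen. Two bonds must form, C3-C1 and C7-C5, while C1-C5 drops to a single bond and C3-N6 drops from a triple to a double bond. The drawn product has two five-membered rings fused together. C5 ends up bonded to four carbons.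

Now the reasoning from the structures alone. The forecaster reasoned that the dipole would be high-lying and rich in electrons. It expected the trifluoromethyl group to pull electron density from the alkene. The forecaster concluded that donation from dipole to alkene would be the frontier interaction that matters, and it expected that pairing to be strong. It thought C5 would be hard to approach, with the trifluoromethyl group on it and a quaternary centre forming there. The forecaster judged that this penalty would work against the electronic activation, and it guessed a barrier from the balance of the two.

The forecaster expected the two forming bonds to differ in length at the transition state. It reasoned that C3-C1 should be the shorter one, with C1 the more open alkene carbon and C3 compact. It expected C7-C5 to stay longer, having to reach the shielded C5. It reasoned that a strongly exothermic step should give a transition state resembling the reactants, with both forming bonds still long. The forecaster concluded that the transition state would be early.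

Now the calculation. The path runs in one stage, and the saddle point has a single imaginary frequency of 259i cm-1. Looking into that mode, of the stretching of the two forming bonds in the imaginary mode, C3-C1 makes up 40%.

Energies next: unless something else is named, an energy here is an enthalpy at ωB97M-V/def2-TZVP on geometries from B3LYP-D3(BJ)/def2-SVP in the gas phase and a barrier is counted from the complex of the two partners. The calculation finds a 6.9 kcal/mol barrier above the complex of the two partners, in enthalpy at ωB97M-V/def2-TZVP//B3LYP-D3(BJ)/def2-SVP in the gas phase. The blind forecast of 9.0 kcal/mol for the barrier in enthalpy above the complex of the two partners at ωB97M-V/def2-TZVP//B3LYP-D3(BJ)/def2-SVP in the gas phase proved 2.1 kcal/mol too high. For the step as a whole there is a -74.2 kcal/mol reaction energy between the minima at the two ends of the path, in enthalpy at ωB97M-V/def2-TZVP//B3LYP-D3(BJ)/def2-SVP in the gas phase.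

On to the geometry, one forming bond at a time. Take C3-C1 measuring 1.52 Å at the product end of the path as the yardstick. Against it the optimised structure has C3-C1 measuring 2.41 Å at the transition state. The forecast of 2.25 Å for C3-C1 proved 0.16 Å too short. The other bond gets the same treatment, with C7-C5 measuring 1.56 Å at the product end of the path as its yardstick. Against that stands C7-C5 measuring 2.62 Å at the transition state. The forecast of 2.40 Å for C7-C5 proved 0.22 Å too short.

Frontier orbitals come next. One pair is the HOMO of partner A at -5.3 eV at B3LYP-D3(BJ)/def2-SVP and the LUMO of partner B at -0.4 eV at B3LYP-D3(BJ)/def2-SVP. The other pair is the HOMO of partner B at -7.3 eV at B3LYP-D3(BJ)/def2-SVP and the LUMO of partner A at -0.1 eV at B3LYP-D3(BJ)/def2-SVP. The gap from the HOMO of partner A to the LUMO of partner B at B3LYP-D3(BJ)/def2-SVP, 4.9 eV, is smaller than the gap from the HOMO of partner B to the LUMO of partner A at B3LYP-D3(BJ)/def2-SVP, 7.1 eV.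

A note on the remaining quantities: bond orders are Wiberg bond orders in the IAO basis and charges are IAO charges, at B3LYP-D3(BJ)/def2-SVP. Across the pair, partner A has given up 0.15 e of charge at the transition state, and partner B has taken up 0.15 e of charge at the transition state. Reshaping the two partners for the saddle point has its price: the electronic distortion energy of partner B at B3LYP-D3(BJ)/def2-SVP in the gas phase, 5.3 kcal/mol, is smaller than that of partner A, 8.2 kcal/mol. Set against those costs is an electronic interaction energy of -14.2 kcal/mol between the two distorted partners at the transition state at B3LYP-D3(BJ)/def2-SVP in the gas phase.

Last question: how far have the bonds come? The optimised structure shows C3-C1 with a bond order of 0.23 at the transition state and C7-C5 with a bond order of 0.17. Beside them stand C1-C5 with a bond order of 1.61 and C7-N6 with a bond order of 1.48. C3-C1 has covered 23% of the way to its product bond order, and C7-C5 has covered 18% of the way to its product bond order. On average the two forming bonds stand at 21% of their change in bond order. Where does that place the saddle point along the path? The blind forecast that the transition state would be early holds: the transition state is early.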